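`C[C:1]1(C)[S:8][CH:7]=[CH:2][CH:6]=[C:9]1CC#N>>C[C:1](C)=[C:9](CC#N)/[CH:6]=[CH:2]\[CH:7]=[S:8]`

`C[C:1]1(C)[CH:9]=[CH:6][CH:2]=[CH:7][S:8]1>>C[C:1](C)=[CH:9]/[CH:6]=[CH:2]\[CH:7]=[S:8]`

One class holds both reactions shown: taken from left to right as drawn, either one is a six-electron ring opening of a 2H-thiopyran, in which the bond from sulfur to the saturated ring carbon breaks, to an open-chain thiocarbonyl compound with a cis middle double bond.

The single change between the two structures stands on C9: the cyanomethyl member carries a cyanomethyl group there, and the hydrogen member carries a hydrogen atom. The cyanomethyl group is joined to C9 through its methylene carbon, with the cyano group one atom out from there. On the left-hand side of each reaction stands a ring of six atoms, one sulfur and five carbons, with two methyl groups on its saturated carbon. Going round the ring, the atoms are C1, S8, C7, C2, C6 and C9, and C9 is joined back to C1. On the right-hand side stands an open chain, with a thiocarbonyl group at one end and the two methyl groups at the other. In both members S8-C1 breaks, and the ring is gone with it. C1-C9 rises to a double bond, as does C6-C2, and S8-C7 rises to a double bond at the chain end. C9-C6 drops to a single bond, and C2-C7 drops to a single bond. On the left-hand side, the varied group sits on C9, next to C1, the carbon of the breaking bond. On the right-hand side, it sits on C9 as well, at one end of the new double bond to C1.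

The four reaction energies are electronic energies, computed for the gas phase; lower means further towards the negative; at 1.0 kcal/mol or less apart, two reaction energies are too close to call; reactants and products keep the structures optimised at B3LYP-D3(BJ)/def2-SVP, at whichever level their energy is computed; right-hand side less left-hand side, taken between the reactant and the product, each at its lowest located minimum: that is either member's reaction energy.

The reaction energies at B3LYP-D3(BJ)/def2-SVP are 18.3 kcal/mol (the cyanomethyl member) and 10.9 kcal/mol (the hydrogen member): the hydrogen member is lower in reaction energy by 7.4 kcal/mol.

For the reaction energy at B3LYP-D3(BJ)/def2-TZVP the calculation returns 16.9 kcal/mol for the cyanomethyl member and 10.0 kcal/mol for the hydrogen member; the two differ by 6.9 kcal/mol, with the hydrogen member the lower.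

The difference, the hydrogen member's reaction energy less the cyanomethyl member's, is what a formal exchange would cost or give: the hydrogen member's reaction forwards together with the cyanomethyl member's backwards.

Between B3LYP-D3(BJ)/def2-SVP and B3LYP-D3(BJ)/def2-TZVP the shifts in reaction energy are -1.4 kcal/mol for the cyanomethyl member, -0.9 kcal/mol for the hydrogen member; the difference reads -7.4 kcal/mol at B3LYP-D3(BJ)/def2-SVP and -6.9 kcal/mol at B3LYP-D3(BJ)/def2-TZVP and so changes by 0.5 kcal/mol.

From 242 reactions of this class 263 pairs were formed and counted: one reaction energy shifts by 0.6 kcal/mol and a pair's difference by 0.4 kcal/mol (median sizes); in eight pairs out of ten the difference changes by 0.7 kcal/mol at most; 222 pairs can be ranked at B3LYP-D3(BJ)/def2-SVP, and at B3LYP-D3(BJ)/def2-TZVP the ranking is unchanged in 216, reversed in none and lost, as too close, in 6; that count includes this pair.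

Given a further pair from this class, the difference at B3LYP-D3(BJ)/def2-SVP is kept as the estimate at B3LYP-D3(BJ)/def2-TZVP, with 0.7 kcal/mol either way covering eight cases out of ten; the ranking is kept in 216 of 222 ranked pairs; one reaction energy alone shifts by 0.6 kcal/mol in the median, more than the 0.4 kcal/mol of a difference but short of double; whether either level is right in itself, these counts do not say.

This pair: a change of 0.5 kcal/mol in the difference, within the 0.7 kcal/mol that covers eight pairs in ten; at B3LYP-D3(BJ)/def2-SVP as at B3LYP-D3(BJ)/def2-TZVP, the lower reaction energy belongs to the hydrogen member.

How often such an estimate holds was counted on some computed cases of the class; for further cases it may hold less often.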